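I look at the bonds in `[CH3:1][C:3][Br:4]>>[CH2:1]=[CH:3][Br:4]`. H1-C3 forms. H1-C1 breaks. H1 starts on C1 and ends on C3, the carbon that carries Br4. C1-C3 rises to a double bond. As drawn, from left to right, this step is a 1,2-shift of hydrogen in a singlet carbene.

Two things are open for me. How high is the saddle point between these two ends? And when I say "the barrier", which number do I mean? I fix my convention now. Unless something else is named, an energy here is an electronic energy at ωB97M-V/def2-TZVP on geometries from B3LYP-D3(BJ)/def2-SVP in the gas phase, and a barrier is counted from the reactant at its lowest located minimum. On that footing I commit to one number: the calculation gives a 10.9 kcal/mol barrier in electronic energy above the reactant at its lowest located minimum at ωB97M-V/def2-TZVP//B3LYP-D3(BJ)/def2-SVP in the gas phase.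

That is the bare electronic energy. Does the number stay there once vibrations enter? I start with zero-point energy, which brings a 9.3 kcal/mol barrier in electronic energy with zero-point energy above the reactant at its lowest located minimum at ωB97M-V/def2-TZVP//B3LYP-D3(BJ)/def2-SVP in the gas phase. Enthalpy is my next stop, and there I have an 8.9 kcal/mol barrier in enthalpy above the reactant at its lowest located minimum at ωB97M-V/def2-TZVP//B3LYP-D3(BJ)/def2-SVP in the gas phase. Then I go on to free energy and write down a 9.9 kcal/mol barrier in free energy (harmonic, 1 atm) above the reactant at its lowest located minimum at ωB97M-V/def2-TZVP//B3LYP-D3(BJ)/def2-SVP in the gas phase.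

The treatment after Grimme gives each vibration an entropy between that of a harmonic oscillator and that of a free rotor, closer to the rotor the softer the vibration, and it leaves zero-point energy and enthalpy harmonic. With that treatment the step shows a 9.7 kcal/mol barrier in free energy (low modes after Grimme, 1 atm) above the reactant at its lowest located minimum at ωB97M-V/def2-TZVP//B3LYP-D3(BJ)/def2-SVP in the gas phase.

One setting remains, the standard state. I switch it and note a 9.9 kcal/mol barrier in free energy (harmonic, 1 M) above the reactant at its lowest located minimum at ωB97M-V/def2-TZVP//B3LYP-D3(BJ)/def2-SVP in the gas phase. The low-mode version is a 9.7 kcal/mol barrier in free energy (low modes after Grimme, 1 M) above the reactant at its lowest located minimum at ωB97M-V/def2-TZVP//B3LYP-D3(BJ)/def2-SVP in the gas phase.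

From where am I counting? Up to here, every barrier starts at the reactant at its lowest located minimum. The minimum at the reactant end of the path is a starting point of its own. The step has a 10.9 kcal/mol barrier in electronic energy above the minimum at the reactant end of the path at ωB97M-V/def2-TZVP//B3LYP-D3(BJ)/def2-SVP in the gas phase.

Where does the step lead? The path ends with a -57.7 kcal/mol reaction energy in electronic energy between the minima at the two ends of the path at ωB97M-V/def2-TZVP//B3LYP-D3(BJ)/def2-SVP in the gas phase. I also note a -59.3 kcal/mol reaction energy in electronic energy between the minima at the two ends of the path at B3LYP-D3(BJ)/def2-SVP in the gas phase.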